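`COc1ccccc1[C@H:7]([F:9])[CH2:1][SiH2:3]C`

Si3-F9 has to be made, and Si3-C1 and C7-F9 have to be broken, if the left side of `COc1ccccc1[C@H:7]([F:9])[CH2:1][SiH2:3]C>>COc1ccccc1[CH:7]=[CH2:1].C[SiH2:3][F:9]` is to turn into the right. The step drawn here, read from left to right, is a four-centre beta-elimination of a 2-substituted ethylsilane.

Read the starting material from the ring outwards. A benzene ring carries a methoxy group and, on the neighbouring ring carbon, C7. C7 bears F9 and one hydrogen and is a stereocentre. C1 is a methylene carbon joining C7 to Si3, and Si3 bears a methyl group and two hydrogens. F9 and Si3 are linked through C7 and C1 alone, so the fluorine has to cross from carbon to silicon. On the right side there are two molecules. One is the ring with its methoxy group and a vinyl group, where C1-C7 rises to a double bond. The other is a small silane: Si3 still bears its methyl group and two hydrogens, and F9 is its new fourth substituent.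

A chemist planning with this compound wants three things from the calculation: the order of the bond changes, where the top of the climb lies and how high it is. From here on, unless the sentence names something else, read every energy as electronic energy at B3LYP-D3(BJ)/def2-SVP in the gas phase and every barrier as measured from the minimum at the reactant end of the path. As for the bonds, by bond order is meant the Wiberg bond order in the IAO basis.

The atoms to look at are F9, Si3, C1 and C7: once 1% of the stretch of the path in which the bonds change lies behind, the electronic energy at B3LYP-D3(BJ)/def2-SVP in the gas phase has come to 6.2 kcal/mol above the minimum at the reactant end of the path; Si3-F9 measures 2.45 Å (bond order 0.06), Si3-C1 measures 1.91 Å (0.87), C7-F9 measures 1.44 Å (0.79).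

Of the two bonds that have to break, do C7-F9 and Si3-C1 change together or one after the other? Along the path C7-F9 changes before Si3-C1. C7-F9 reaches half of its change at 41% of the stretch of the path in which the bonds change, and Si3-C1 reaches half of its change at 58% of that stretch. Along the path the bonds change in one stage.

Where does the transition state lie on this stretch? 48% of the stretch of the path in which the bonds change lies before the transition state. How far have the bonds come there? Judged by how far the bond changes have come at the transition state, 49% on average (under 40% early, over 60% late), the transition state is central; the per cent of the stretch says where it lies on the way, which is another measure. At the saddle point the atoms to read are again F9, Si3, C1 and C7: once 48% of the stretch of the path in which the bonds change lies behind, the electronic energy at B3LYP-D3(BJ)/def2-SVP in the gas phase has come to 28.3 kcal/mol above the minimum at the reactant end of the path; Si3-F9 measures 1.91 Å (bond order 0.32), Si3-C1 measures 2.06 Å (0.59), C7-F9 measures 1.93 Å (0.30). Which of the two breaking bonds has got further there? At the transition state, C7-F9 is further along than Si3-C1.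

How high is the climb to that point? The calculation arrives at a barrier that comes to 28.3 kcal/mol above the minimum at the reactant end of the path, in electronic energy at B3LYP-D3(BJ)/def2-SVP in the gas phase. Alongside it stands a barrier that comes to 27.8 kcal/mol above the minimum at the reactant end of the path, in electronic energy at ωB97M-V/def2-TZVP//B3LYP-D3(BJ)/def2-SVP in the gas phase.

At 48% of the stretch of the path in which the bonds change, the path is not yet at its end: the energy there lies 48.8 kcal/mol above the minimum at the product end of the path. The calculation gives a reaction energy of -20.5 kcal/mol between the minima at the two ends of the path, in electronic energy at B3LYP-D3(BJ)/def2-SVP in the gas phase.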